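How high is the barrier for `[N-:5]=[N+:4]=[O:9].c1coc([C:3]#[CH:2])n1>>c1coc(-[c:3]2[o:9][n:4][n:5][cH:2]2)n1`, and how far does that number differ from one level of theory to the next?

Let us start with the bonds. O9-C3 and N5-C2 are the two new bonds, and they join the ends of the two molecules: the oxygen O9 goes to C3, and the nitrogen N5 goes to C2. No bond is drawn as breaking outright. O9-N4 and N4-N5 are drawn as double bonds in nitrous oxide, and C3-C2 as the triple bond of the alkyne; in the product, each of these atom pairs is joined by a bond of the new ring. That ring has five atoms: O9, N4, N5, C2 and C3. C3 carries the other ring, the one with its own oxygen and nitrogen, and C2 carries a hydrogen on both sides of the arrow. The step drawn here, read from left to right, is a 1,3-dipolar cycloaddition of nitrous oxide to an alkyne.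

Now to the calculation. At the saddle point of this step, the reacting atoms form a ring of five atoms. That saddle point and the minima on both sides were optimised at B3LYP-D3(BJ)/def2-SVP in the gas phase. The other levels, B3LYP-D3(BJ)/6-31G(d), B3LYP-D3(BJ)/def2-TZVP and M06-2X/6-31G(d), are single points on those geometries. So the questions are these. What does going from the geometry's own level to each of the others do to the barrier, in which direction and by how much? What does the barrier come to at each level? And what reaction energy stands at each level?

One convention comes first: unless the sentence names something else, read every energy as electronic energy at B3LYP-D3(BJ)/def2-SVP in the gas phase and every barrier as measured from the separated molecules.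

Take the shifts one at a time, beginning with the two basis sets on the same functional. In electronic energy in the gas phase, the change from B3LYP-D3(BJ)/def2-SVP to B3LYP-D3(BJ)/6-31G(d)//B3LYP-D3(BJ)/def2-SVP lowers the barrier, counted from the separated molecules, by 2.0 kcal/mol. For the second basis set, in electronic energy in the gas phase, the change from B3LYP-D3(BJ)/def2-SVP to B3LYP-D3(BJ)/def2-TZVP//B3LYP-D3(BJ)/def2-SVP raises the barrier, counted from the separated molecules, by 3.1 kcal/mol. The third level carries another functional as well as another basis set, and here in electronic energy in the gas phase, the change from B3LYP-D3(BJ)/def2-SVP to M06-2X/6-31G(d)//B3LYP-D3(BJ)/def2-SVP raises the barrier, counted from the separated molecules, by 3.9 kcal/mol.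

The barriers themselves take the same order of levels. What do they come to? The barrier in electronic energy above the separated molecules in the gas phase, always with the saddle point and the minima on both sides as optimised at B3LYP-D3(BJ)/def2-SVP, comes to 23.6 kcal/mol at B3LYP-D3(BJ)/def2-SVP, 21.6 kcal/mol at B3LYP-D3(BJ)/6-31G(d), 26.7 kcal/mol at B3LYP-D3(BJ)/def2-TZVP and 27.5 kcal/mol at M06-2X/6-31G(d).

Now the whole step, from the separate molecules on the left to the product on the right. The step comes out with a reaction energy of -45.7 kcal/mol between the separate, relaxed molecules of the two sides, in electronic energy at B3LYP-D3(BJ)/def2-SVP in the gas phase. The next level in the sequence yields a reaction energy of -50.1 kcal/mol between the separate, relaxed molecules of the two sides, in electronic energy at B3LYP-D3(BJ)/6-31G(d)//B3LYP-D3(BJ)/def2-SVP in the gas phase. Then comes a reaction energy of -40.4 kcal/mol between the separate, relaxed molecules of the two sides, in electronic energy at B3LYP-D3(BJ)/def2-TZVP//B3LYP-D3(BJ)/def2-SVP in the gas phase. Closing the sequence stands a reaction energy of -52.1 kcal/mol between the separate, relaxed molecules of the two sides, in electronic energy at M06-2X/6-31G(d)//B3LYP-D3(BJ)/def2-SVP in the gas phase.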